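`COC(=O)[N-:2]/[N+:4](C)=[N:8]/C.FC(F)(F)[C:1]#[CH:9]>>COC(=O)[N:2]1[N:4](C)[N:8](C)[C:1](C(F)(F)F)=[CH:9]1`

`COC(=O)[N-:2]/[N+:4](C)=[N:8]/C.C[C:1]#[CH:9]>>COC(=O)[N:2]1[N:4](C)[N:8](C)[C:1](C)=[CH:9]1`

Each of the two reactions drawn here, read from left to right, is a 1,3-dipolar cycloaddition of an azimine to an alkyne.

The azimine is the same molecule in the trifluoromethyl member and the methyl member: a chain of three nitrogen atoms, N2, N4 and N8. N2 carries the methoxycarbonyl group and a formal negative charge. N4, the middle atom, carries a methyl group and a formal positive charge, and it is joined to N8 by a double bond. N8, the other end of the chain, carries a methyl group of its own. The partner is a terminal alkyne with the triple bond C1-C9: C9 bears a hydrogen atom, and C1 bears the substituent. In each member two bonds form, N8-C1 and N2-C9, so each end of the nitrogen chain is joined to one alkyne carbon. N8-N4 drops to a single bond, and C1-C9 goes from a triple bond to a double bond; as drawn, no bond breaks. The one group that is changed is the substituent on C1: trifluoromethyl in the trifluoromethyl member, methyl in the methyl member, where the alkyne is propyne. This group sits directly on C1, an atom that gains a bond in N8-C1. Each product is a neutral ring of five atoms, in the sequence N2, N4, N8, C1, C9, with a double bond between C1 and C9.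

At 1.0 kcal/mol or less a gap counts as too close to call; no structure is optimised anew for either level: the geometries are those of B3LYP-D3(BJ)/def2-SVP; electronic energy and the gas phase hold for every barrier here; the two barriers have one kind of zero: the separated molecules.

At M06-2X/def2-TZVP the barrier is 6.7 kcal/mol for the trifluoromethyl member and 15.5 kcal/mol for the methyl member: the two lie 8.8 kcal/mol apart, and the trifluoromethyl member has the lower barrier.

At ωB97M-V/def2-TZVP the calculation gives 6.0 kcal/mol for the trifluoromethyl member and 14.9 kcal/mol for the methyl member: the two lie 8.9 kcal/mol apart, and the trifluoromethyl member has the lower barrier.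

Set against M06-2X/def2-TZVP, ωB97M-V/def2-TZVP moves the trifluoromethyl member's barrier by -0.7 kcal/mol and the methyl member's by -0.6 kcal/mol; with its sign, as the methyl member's barrier less the trifluoromethyl member's, the gap reads +8.8 kcal/mol and then +8.9 kcal/mol: a move of 0.1 kcal/mol.

Taking the counted pairs of the class together, 570 pairs of 377 reactions, the median size of a barrier's move is 1.0 kcal/mol, that of a gap's move 0.4 kcal/mol; 0.8 kcal/mol or less holds for eight of ten gaps; of the 402 pairs whose gap is called at M06-2X/def2-TZVP, the order is kept at ωB97M-V/def2-TZVP by 358, turned round by none and too close to call for 44; this pair is one of those counted.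

When a further pair of the class is taken up, the gap at ωB97M-V/def2-TZVP is estimated as the gap at M06-2X/def2-TZVP, plus or minus 0.8 kcal/mol in eight cases of ten; against a gap's 0.4 kcal/mol, a barrier's own median move is 1.0 kcal/mol: twice as much or more; how true either level is lies outside these numbers.

This pair's own move of the gap, 0.1 kcal/mol, lies within the 0.8 kcal/mol of eight in ten; the trifluoromethyl member has the lower barrier at M06-2X/def2-TZVP and at ωB97M-V/def2-TZVP alike: the order holds.

How often such an estimate holds was counted on some computed cases of the class; for further cases it may hold less often.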